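How high is the barrier for this ring to lose its sulfur dioxide, and does that number depend on the level of theory?

Start with the bonds, as they appear in `CC(C)O[C:4]1=[CH:3][CH2:6][S:2](=O)(=O)[C@@H:8]1C>>CC(C)O/[C:4]([CH:3]=[CH2:6])=[CH:8]/C.O=[S:2]=O`: C6-S2 and C8-S2 have to break, and S2 leaves with its two oxygens. Three carbon-carbon bonds change as well. C6-C3 rises to a double bond, C4-C8 rises to a double bond, and C3-C4 drops to a single bond. The ring as drawn has five atoms: C4, C3, C6, S2 and C8. C4 carries the isopropoxy group and C8 carries the methyl group. The product keeps the four carbons C6, C3, C4 and C8 as an open chain.

As drawn, from left to right, this step is a cheletropic loss of sulfur dioxide from a 3-sulfolene to a diene.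

The saddle point and the minima on both sides were optimised at B3LYP-D3(BJ)/def2-SVP, and each other level below is a single point on those geometries. Two questions are open. How high does the saddle point stand above the reactant? And what energy lies between the two sides of the reaction?

Unless something else is named, an energy here is an electronic energy at B3LYP-D3(BJ)/def2-SVP in the gas phase, and a barrier is counted from the reactant at its lowest located minimum. For the path from the ring to the diene and sulfur dioxide, the calculation gives a 21.5 kcal/mol barrier in electronic energy above the reactant at its lowest located minimum at B3LYP-D3(BJ)/def2-SVP in the gas phase. Next comes a reaction energy of 11.9 kcal/mol in electronic energy between the separate, relaxed molecules of the two sides at B3LYP-D3(BJ)/def2-SVP in the gas phase.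

Now keep the basis set and take away the dispersion term. The single point on the saddle point and the reactant gives a 22.4 kcal/mol barrier in electronic energy above the reactant at its lowest located minimum at B3LYP/def2-SVP//B3LYP-D3(BJ)/def2-SVP in the gas phase. For the two sides, it has a reaction energy of 4.1 kcal/mol in electronic energy between the separate, relaxed molecules of the two sides at B3LYP/def2-SVP//B3LYP-D3(BJ)/def2-SVP in the gas phase. At B3LYP-D3(BJ)/def2-SVP, in electronic energy, the D3(BJ) dispersion term moves the barrier, counted from the reactant at its lowest located minimum, by 0.9 kcal/mol, which counts as about the same.

The remaining single point changes both the functional and the basis set. On the same structures it gives a 33.2 kcal/mol barrier in electronic energy above the reactant at its lowest located minimum at M06-2X/6-31G(d)//B3LYP-D3(BJ)/def2-SVP in the gas phase. For the two sides, it has a reaction energy of 19.8 kcal/mol in electronic energy between the separate, relaxed molecules of the two sides at M06-2X/6-31G(d)//B3LYP-D3(BJ)/def2-SVP in the gas phase. In electronic energy in the gas phase, the change from B3LYP-D3(BJ)/def2-SVP to M06-2X/6-31G(d)//B3LYP-D3(BJ)/def2-SVP raises the barrier, counted from the reactant at its lowest located minimum, by 11.8 kcal/mol.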